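For `C[C:7](C)([OH:3])[CH2:5][C:4](=O)O>>C[C:7](C)=[CH2:5].O=[C:4](O)[OH:3]`, with C4-O3 to be made and C5-C4 and C7-O3 to be broken, how high is the barrier of the step, and how far is that barrier corrected? In this step, as in every member of its class, a carbon-oxygen bond forms, a carbon-carbon bond breaks, a carbon-oxygen bond breaks and a carbon-carbon single bond becomes a double bond; the members are steps that start from one molecule, all from two public data sets and recomputed here. The class takes in which changing bonds share an atom and leaves out all else in a structure; in size the members go up to 10 non-hydrogen atoms. The reactant `C[C:7](C)([OH:3])[CH2:5][C:4](=O)O` is a single open-chain molecule with a carboxylic acid group at one end. C7 is a tertiary carbon: it bears two methyl groups, the hydroxyl oxygen O3 and the methylene carbon C5. C5 carries two hydrogens and stands between C7 and C4, while C7 carries no hydrogen. C4 is the acid carbon, with a carbonyl oxygen and a hydroxyl group of its own. O3 and C4 share no bond in the reactant; C7 and C5 lie between them along the chain. At the saddle point O3, C7, C5 and C4 form a ring of four atoms. The step gives two molecules. In `[CH2:5]=[C:7](C)C`, C7-C5 rises to a double bond: C7 bears the two methyl groups and C5 is a methylene end. In `O=[C:4](O)[OH:3]`, the new C4-O3 bond makes C4 the centre of three oxygens, one carbonyl and two hydroxyl. Measured from the minimum at the reactant end of the path, the two barriers share one level, B3LYP-D3(BJ)/def2-SVP in the gas phase, which also gave geometries and harmonic frequencies; in this class one molecule passes through the saddle point. A barrier with zero-point energy is the electronic barrier plus the change in the energy that vibrations retain at absolute zero. The electronic barrier of this step, 65.6 kcal/mol, becomes 62.6 kcal/mol with zero-point energy: the correction amounts to -3.0 kcal/mol. Among 325 steps of this class the correction runs from -4.3 kcal/mol to -2.0 kcal/mol in four cases of five, with -3.1 kcal/mol as its median; the step told here lies inside that range. With 3.1 kcal/mol taken off, the electronic barrier met the barrier with zero-point energy within 1.2 kcal/mol in at least four of five counted steps; the same serves for a further step of the class. On this step the rule predicts 62.5 kcal/mol, the calculation finds 62.6 kcal/mol, 0.1 kcal/mol away, inside the margin.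

How often such an estimate holds was counted on some computed cases of the class; for further cases it may hold less often.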